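Ethene, `C=[CH2:4]`, carries on its reacting carbon C4 the hydrogen H4, a second hydrogen and a double bond to a methylene end. The other molecule, `[H]/N=[CH:3]\[N:1](N)O`, is an imine: its reacting carbon C3 bears one hydrogen, a double bond to an imine nitrogen with a hydrogen of its own, and a single bond to N1. Besides C3, the reacting nitrogen N1 bears an amino group and a hydroxy group. The reaction as drawn is `C=[CH2:4].[H]/N=[CH:3]\[N:1](N)O>>N=[CH2:3].C=[CH:4][N:1](N)O`. A class here gathers steps in which the same bonds change; in this step a carbon-hydrogen bond forms, a carbon-nitrogen bond forms, a carbon-hydrogen bond breaks and a carbon-nitrogen bond breaks; its fellow members are steps that start from two molecules, from a public data set, recomputed here. The class takes in which changing bonds share an atom and leaves out all else in a structure; in size the members go up to 9 non-hydrogen atoms. Four bonds change among four atoms, and each of these atoms takes part in two of the changes. At C4, the C4-H4 bond breaks, and H4 passes to the other carbon as the C3-H4 bond forms. At C3, the N1-C3 bond breaks, and N1 passes to the other carbon as the N1-C4 bond forms. At the saddle point, C3, H4, C4 and N1 make up a ring of four atoms. The products are methanimine, `N=[CH2:3]`, whose carbon C3 now bears two hydrogens, the former H4 among them, and the imine nitrogen, and `C=[CH:4][N:1](N)O`, whose carbon C4 now bears N1, one hydrogen and the methylene end. In this class two molecules meet at the saddle point; level, geometries and harmonic frequencies: B3LYP-D3(BJ)/def2-SVP; ideal gases, 298.15 K, 1 atm each; barriers count from the separated molecules. Three terms lead from the electronic barrier to the free energy of activation: zero-point energy, thermal enthalpy, and minus the temperature times the entropy, each as a change. For this step the calculation gives 79.0 kcal/mol in electronic energy and 88.4 kcal/mol in free energy: its correction is +9.4 kcal/mol. Two molecules become one unit at the saddle point, so free motion turns into vibration: the entropy term alone comes to +12.3 kcal/mol. Over 60 counted steps of the class: a median correction of +11.3 kcal/mol, +8.1 kcal/mol to +12.3 kcal/mol for four in five; this step's correction lies inside that range. Adding 11.3 kcal/mol to the electronic barrier of each of these steps gave the one in free energy to within 3.2 kcal/mol in at least four cases in five: the margin to keep. This step's own sum, 90.3 kcal/mol, misses the computed 88.4 kcal/mol by 1.9 kcal/mol: inside the margin. This step's electronic barrier is better taken from ωB97M-V/def2-TZVP, which on the same geometries gives 86.2 kcal/mol.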